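`C[Si](C)(C)C/C=[C:6]1\[CH2:7][C:3](=O)[O:4]1`

Bonds at stake: C7-C6 and C3-O4 in `C[Si](C)(C)C/C=[C:6]1\[CH2:7][C:3](=O)[O:4]1>>C[Si](C)(C)CC=[C:6]=[O:4].O=[C:3]=[CH2:7]`. The step drawn here, read from left to right, is a [2+2] cycloreversion of a 4-alkylidene beta-lactone to two ketenes. The reactant has a four-membered lactone ring made of C3, O4, C6 and C7. C3 is the acyl carbon: it carries the exocyclic carbonyl oxygen and is bonded to the ring oxygen O4 and to C7. C7 is a methylene carbon with two hydrogens, bonded to C3 and C6. C6 is bonded to O4 and C7 and has an exocyclic double bond to a carbon bearing one hydrogen and a trimethylsilylmethyl group. Two bonds break and none forms: C7-C6 breaks and C3-O4 breaks. C7-C3 rises to a double bond. That gives the ketene with two hydrogens on C7, with the former carbonyl oxygen on C3. O4-C6 rises to a double bond. That gives the second ketene, with the former ring oxygen on C6 and the trimethylsilylmethyl group on the carbon at its other end.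

The level is B3LYP-D3(BJ)/def2-SVP throughout, and the kind of energy is electronic; every barrier is taken from the reactant at its lowest located minimum; a solvent model enters by single points alone, on the geometries optimised in the gas phase. The barrier of this step is 50.9 kcal/mol in the gas phase, 46.1 kcal/mol in a conductor-like polarizable continuum model of acetonitrile, a shift of -4.8 kcal/mol with the change of medium. Among the steps counted for the class, 55 in all, eight of ten shifts lie from -7.1 kcal/mol to -2.9 kcal/mol, around a median of -4.7 kcal/mol; this step is one of the counted; it lies within that span. As for a further step of this class, the estimate of the barrier in the conductor-like model of acetonitrile is the value in the gas phase less 4.7 kcal/mol, plus or minus 2.4 kcal/mol, the span's greatest distance from the median; the margin tells how well the one medium's barrier can stand in for the other's, nothing on the continuum model's accuracy; the margin of this class is larger than half of its median shift (2.4 kcal/mol against 4.7 kcal/mol): in eight of ten counted steps the barrier shifts the same way, by -7.1 kcal/mol at one end and -2.9 kcal/mol at the other. Worked through for this step, 50.9 kcal/mol less 4.7 kcal/mol equals 46.2 kcal/mol; the barrier computed in the conductor-like model of acetonitrile is 46.1 kcal/mol, and that leaves 0.1 kcal/mol, inside the margin; the barrier in the gas phase, left as it is, lies 4.8 kcal/mol from the value computed in the conductor-like model of acetonitrile.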